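In `CC[S@:6](=O)c1ccoc1.C1CC1[C:3](=[O:5])[O:4][OH:8]>>CC[S:6](=O)(c1ccoc1)=[O:8].C1CC1[C:3]([OH:5])=[O:4]`, two bonds have to form, S6-O8 and H8-O5, and two have to break, O8-H8 and O8-O4. As drawn, O8 ends on S6, H8 ends on O5, C3-O5 drops to a single bond and O4-C3 rises to a double bond. As drawn, from left to right, this step is an oxidation of a sulfoxide to a sulfone by a peracid. The barrier is computed for the neutral sulfoxide and the neutral peracid in the gas phase, so it gives no rate, and this step alone does not show how a sulfoxide compares with its sulfide.

A sceptic asks what one figure for this step can mean. How high does the saddle point stand above the starting molecules? Counted in which kind of energy, from which zero, by which method? Each of these has to be known before anyone quotes "the barrier". One convention comes in now: here the level is ωB97M-V/def2-TZVP//B3LYP-D3(BJ)/def2-SVP in the gas phase, energies are told in electronic energy and a barrier is measured from the separated molecules, save where something else is named. The saddle point then carries a barrier of 17.4 kcal/mol at ωB97M-V/def2-TZVP//B3LYP-D3(BJ)/def2-SVP in the gas phase, in electronic energy, above the separated molecules.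

What does that bare electronic figure leave out? Zero-point energy is the vibrational energy that a molecule keeps even in its lowest state. Counting it in, the step has a barrier of 17.2 kcal/mol at ωB97M-V/def2-TZVP//B3LYP-D3(BJ)/def2-SVP in the gas phase, in electronic energy with zero-point energy, above the separated molecules. Next in line stands a barrier of 17.3 kcal/mol at ωB97M-V/def2-TZVP//B3LYP-D3(BJ)/def2-SVP in the gas phase, in enthalpy, above the separated molecules. What happens once free energy enters? The calculation starts that part with a barrier of 28.5 kcal/mol at ωB97M-V/def2-TZVP//B3LYP-D3(BJ)/def2-SVP in the gas phase, in free energy (harmonic, 1 atm), above the separated molecules. Does the standard state matter? Its change brings a barrier of 26.6 kcal/mol at ωB97M-V/def2-TZVP//B3LYP-D3(BJ)/def2-SVP in the gas phase, in free energy (harmonic, 1 M), above the separated molecules. How are the low modes handled? Their treatment brings a barrier of 30.3 kcal/mol at ωB97M-V/def2-TZVP//B3LYP-D3(BJ)/def2-SVP in the gas phase, in free energy (low modes after Grimme, 1 atm), above the separated molecules, and then a barrier of 28.4 kcal/mol at ωB97M-V/def2-TZVP//B3LYP-D3(BJ)/def2-SVP in the gas phase, in free energy (low modes after Grimme, 1 M), above the separated molecules.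

And the method itself? The geometries can stay while only the energy is worked out anew. Level after level on the same structures (the saddle point and the minima on both sides, from B3LYP-D3(BJ)/def2-SVP), the barrier in electronic energy above the separated molecules in the gas phase reads 5.0 kcal/mol at B3LYP-D3(BJ)/def2-SVP, 8.5 kcal/mol at B3LYP/6-31G(d), 20.8 kcal/mol at M06-2X/def2-TZVP, 9.9 kcal/mol at PBE0-D3(BJ)/def2-TZVP and 17.4 kcal/mol at ωB97M-V/def2-TZVP. Each figure can be held against the method that produced the geometries. Going from B3LYP-D3(BJ)/def2-SVP to B3LYP/6-31G(d)//B3LYP-D3(BJ)/def2-SVP, in electronic energy in the gas phase, raises the barrier, counted from the separated molecules, by 3.5 kcal/mol. Going from B3LYP-D3(BJ)/def2-SVP to PBE0-D3(BJ)/def2-TZVP//B3LYP-D3(BJ)/def2-SVP, in electronic energy in the gas phase, raises the barrier, counted from the separated molecules, by 4.9 kcal/mol. Going from B3LYP-D3(BJ)/def2-SVP to M06-2X/def2-TZVP//B3LYP-D3(BJ)/def2-SVP, in electronic energy in the gas phase, raises the barrier, counted from the separated molecules, by 15.8 kcal/mol.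

What of a continuum around the molecules? For toluene, the answer comes in two models. At B3LYP-D3(BJ)/def2-SVP, in electronic energy, a conductor-like polarizable continuum model of toluene in place of the gas phase raises the barrier, counted from the separated molecules, by 1.1 kcal/mol, and at B3LYP-D3(BJ)/def2-SVP, in electronic energy, the SMD (solvation model based on density) continuum model of toluene in place of the gas phase raises the barrier, counted from the separated molecules, by 1.8 kcal/mol. For acetonitrile, the same two models are available. At B3LYP-D3(BJ)/def2-SVP, in electronic energy, a conductor-like polarizable continuum model of acetonitrile in place of the gas phase raises the barrier, counted from the separated molecules, by 2.1 kcal/mol, and at B3LYP-D3(BJ)/def2-SVP, in electronic energy, the SMD (solvation model based on density) continuum model of acetonitrile in place of the gas phase raises the barrier, counted from the separated molecules, by 2.8 kcal/mol.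

Where does the step lead? The path ends with a reaction energy of -63.3 kcal/mol at B3LYP-D3(BJ)/def2-SVP in the gas phase, in electronic energy, between the minima at the two ends of the path. The calculation closes on a reaction energy of -77.9 kcal/mol at ωB97M-V/def2-TZVP//B3LYP-D3(BJ)/def2-SVP in the gas phase, in electronic energy, between the minima at the two ends of the path.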